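The drawn reaction, `CC[B:6](CC)[C@H:9]1[CH:2]=[CH:8][CH:5]=[C:3]1OC>>CC[B:6](CC)[C:3]1(OC)[CH:9]=[CH:2][CH:8]=[CH:5]1`, asks for two changes at boron: B6-C3 forms and B6-C9 breaks. C9 and C3 are neighbours in the ring, so boron moves to the adjacent carbon, the one that carries the methoxy group. In the product, C3 carries both boron and the methoxy group, and C9 carries its hydrogen alone. Around the ring, C3-C5 drops to a single bond and C8-C2 drops to a single bond, while C9-C2 rises to a double bond and C5-C8 rises to a double bond.

As drawn, from left to right, this step is a [1,5]-sigmatropic shift of a boryl group around a cyclopentadiene ring.

How high is the barrier to this shift, and what exactly does that number count? One saddle point can be quoted in several kinds of energy and from more than one zero, so the terms have to be named. For what comes next, the level is ωB97M-V/def2-TZVP//B3LYP-D3(BJ)/def2-SVP in the gas phase, the energies are given in electronic energy and a barrier is counted from the reactant at its lowest located minimum, unless something else is named. The shift of boron faces a 14.7 kcal/mol barrier above the reactant at its lowest located minimum, in electronic energy at ωB97M-V/def2-TZVP//B3LYP-D3(BJ)/def2-SVP in the gas phase.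

What happens to that number once the vibrations enter? The next kind of energy brings a 14.4 kcal/mol barrier above the reactant at its lowest located minimum, in electronic energy with zero-point energy at ωB97M-V/def2-TZVP//B3LYP-D3(BJ)/def2-SVP in the gas phase.

And the enthalpy? The enthalpy of activation is the heat taken up at constant pressure in carrying the reactant to the saddle point. For this step the calculation has a 14.0 kcal/mol barrier above the reactant at its lowest located minimum, in enthalpy at ωB97M-V/def2-TZVP//B3LYP-D3(BJ)/def2-SVP in the gas phase. Beside it, at B3LYP-D3(BJ)/def2-SVP in the gas phase, enthalpy in place of electronic energy moves the barrier, counted from the reactant at its lowest located minimum, by 0.7 kcal/mol: the two values count as about the same.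

What does free energy make of the same saddle point? In its plain form it comes to a 15.1 kcal/mol barrier above the reactant at its lowest located minimum, in free energy (harmonic, 1 atm) at ωB97M-V/def2-TZVP//B3LYP-D3(BJ)/def2-SVP in the gas phase. A separate treatment of the low modes brings a 14.9 kcal/mol barrier above the reactant at its lowest located minimum, in free energy (low modes after Grimme, 1 atm) at ωB97M-V/def2-TZVP//B3LYP-D3(BJ)/def2-SVP in the gas phase.

Does the standard state matter? The harmonic free energy has a 15.1 kcal/mol barrier above the reactant at its lowest located minimum, in free energy (harmonic, 1 M) at ωB97M-V/def2-TZVP//B3LYP-D3(BJ)/def2-SVP in the gas phase. Its counterpart with the low modes has a 14.9 kcal/mol barrier above the reactant at its lowest located minimum, in free energy (low modes after Grimme, 1 M) at ωB97M-V/def2-TZVP//B3LYP-D3(BJ)/def2-SVP in the gas phase.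

Where does the count start? One molecule reacts here, so the zero lies on that molecule. The minimum at the reactant end of the path is a starting point of its own. Taken from there, the count comes to an 11.7 kcal/mol barrier above the minimum at the reactant end of the path, in electronic energy at ωB97M-V/def2-TZVP//B3LYP-D3(BJ)/def2-SVP in the gas phase.

Where does the step lead, once boron stands on C3? The step has a reaction energy of 11.5 kcal/mol between the minima at the two ends of the path, in electronic energy at B3LYP-D3(BJ)/def2-SVP in the gas phase. The calculation also shows a reaction energy of 10.6 kcal/mol between the minima at the two ends of the path, in electronic energy at ωB97M-V/def2-TZVP//B3LYP-D3(BJ)/def2-SVP in the gas phase.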